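The step in question is `C[C:9](=O)[C@@:3]1(C)[CH:2]=[CH:5][C:1](C)=[CH:4]1>>C[C:9](=O)[C@@H:2]1[C:3](C)=[CH:4][C:1](C)=[CH:5]1`.

Which groups sit on the reacting atoms? On the left, C3 is a ring carbon with four carbon neighbours: C2 and C4 in the ring, a methyl group, and the acetyl group, attached through its carbonyl carbon C9. No hydrogen stands on C3, and it is the stereocentre of the reactant. Its ring neighbour C2 carries one hydrogen. C1, across the ring, bears another methyl group.

What has moved on the right? The acetyl group now stands on C2, which keeps its hydrogen and has become the stereocentre. C3 keeps its methyl group. Both sides hold a five-membered carbon ring with two double bonds, placed differently.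

Which bonds must change to get there? C9-C2 forms and C9-C3 breaks. In the ring, C3-C4 rises to a double bond and C5-C1 rises to a double bond, while C2-C5 drops to a single bond and C1-C4 drops to a single bond.

The step drawn here, read from left to right, is a [1,5]-sigmatropic shift of an acyl group around a cyclopentadiene ring.

How high is the saddle point of this step, and is that height one number or several? Any answer needs a convention for its energy. The level is ωB97M-V/def2-TZVP//B3LYP-D3(BJ)/def2-SVP in the gas phase and the energies are given in electronic energy, unless something else is named; a barrier is counted from the reactant at its lowest located minimum. On this footing the saddle point carries a 30.2 kcal/mol barrier in electronic energy above the reactant at its lowest located minimum at ωB97M-V/def2-TZVP//B3LYP-D3(BJ)/def2-SVP in the gas phase.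

What becomes of that figure when the method changes and the structures stay? Keeping the structures of the saddle point and of the minima on both sides as B3LYP-D3(BJ)/def2-SVP gave them, the barrier in electronic energy above the reactant at its lowest located minimum in the gas phase is 27.2 kcal/mol at B3LYP-D3(BJ)/def2-SVP, 27.4 kcal/mol at B3LYP-D3(BJ)/def2-TZVP, 28.9 kcal/mol at M06-2X/6-311+G(d,p) and 30.2 kcal/mol at ωB97M-V/def2-TZVP.

How does each of the other levels stand beside the one that produced the geometries? Set against B3LYP-D3(BJ)/def2-SVP, B3LYP-D3(BJ)/def2-TZVP//B3LYP-D3(BJ)/def2-SVP moves the barrier, counted from the reactant at its lowest located minimum, by 0.3 kcal/mol, which counts as about the same, both in electronic energy in the gas phase. For the remaining comparison, set against B3LYP-D3(BJ)/def2-SVP, M06-2X/6-311+G(d,p)//B3LYP-D3(BJ)/def2-SVP raises the barrier, counted from the reactant at its lowest located minimum, by 1.8 kcal/mol, both in electronic energy in the gas phase.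

Does a surrounding continuum move the barrier? Going from the gas phase to a conductor-like polarizable continuum model of toluene at B3LYP-D3(BJ)/def2-SVP, in electronic energy, moves the barrier, counted from the reactant at its lowest located minimum, by 0.5 kcal/mol, which counts as about the same. With a second treatment of that medium, going from the gas phase to the SMD (solvation model based on density) continuum model of toluene at B3LYP-D3(BJ)/def2-SVP, in electronic energy, moves the barrier, counted from the reactant at its lowest located minimum, by 0.5 kcal/mol, which counts as about the same. With a different medium, going from the gas phase to the SMD (solvation model based on density) continuum model of acetonitrile at B3LYP-D3(BJ)/def2-SVP, in electronic energy, lowers the barrier, counted from the reactant at its lowest located minimum, by 1.4 kcal/mol.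

Where does the step lead, once the acetyl group has arrived on C2?

The step has a reaction energy in electronic energy between the minima at the two ends of the path at B3LYP-D3(BJ)/def2-SVP in the gas phase that comes to -3.0 kcal/mol.

The step shows a reaction energy in electronic energy between the minima at the two ends of the path at ωB97M-V/def2-TZVP//B3LYP-D3(BJ)/def2-SVP in the gas phase that comes to -1.8 kcal/mol.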